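Notes on one step, read off the drawings. The reactants are `C[C:3]1([OH:6])C[CH2:8]1` and `C[C:9](O)=[O:5]`. In the cyclopropanol, C3 is a ring carbon that bears a methyl group and the hydroxyl group O6-H6; C8 is one of the two ring methylene carbons next to it. In the acid, C9 bears a methyl group, a hydroxyl group and the doubly bonded O5. The product is `C[C:9](O)([OH:5])[CH2:8]C[C:3](C)=[O:6]`, a single open chain.

Bond bookkeeping. C9-C8 forms and O5-H6 forms. C8-C3 breaks, which opens the three-membered ring, and O6-H6 breaks. In the drawings C3-O6 rises to a double bond, and C9-O5 drops to a single bond. So C3 becomes a ketone carbon and C9 carries two hydroxyl groups. The reacting atoms H6, O6, C3, C8, C9 and O5 form a ring of six atoms at the transition state.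

What would one expect from the structures alone? The forecaster reasoned that opening the small ring and making a carbonyl group at C3 should push the reaction forward. It reasoned that the carbonyl carbon of a carboxylic acid would be a weak electrophile, and that nothing would stabilise developing charges. The forecaster thought the methyl group on C9 would deactivate that carbon a little, and it expected the barrier to suffer from all of this. For the geometry, the forecaster judged cleavage of the ring bond to be the electronically easiest motion, so it expected C8-C3 to be clearly stretched. The hydroxyl hydrogen was expected to have moved less from O6. The forecaster concluded that C8-C3 would be further along than O6-H6 in loss of bond order.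

The RGD1 data set reports no path followed from this saddle point at a DFT level; it assigned the saddle point to this reaction with a trained classifier. The saddle point and the energies are the set's: electronic energies at B3LYP-D3/TZVP in the gas phase, each side as the set optimised it, each molecule on its own. Ours, at B3LYP-D3(BJ)/def2-SVP on the set's geometries, are the bond orders (Wiberg, IAO basis) and the IAO charges.

How long are the four changing bonds? The optimised saddle point has C9-C8 at 2.20 Å and O5-H6 at 1.20 Å and C8-C3 at 1.97 Å and O6-H6 at 1.19 Å at the transition state. For the ring bond, the forecast of 2.05 Å for C8-C3 was 0.08 Å too long, which counts as a hit. The forecast of 1.15 Å for O6-H6 was 0.04 Å too short, which counts as a hit.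

How far has each come? In shares of bond-order change, C8-C3 stands at 57% of its change in bond order, and O6-H6 stands at 52% of its change in bond order. Concerning these two breaking bonds, the blind forecast that C8-C3 would be further along than O6-H6 at the transition state stays open: the calculation does not settle it. Setting the ring bond against the new bond to hydrogen: at the transition state, C8-C3 and O5-H6 are about equally far along. Over the whole set, on average the four forming and breaking bonds stand at 51% of their change in bond order at the transition state, and the saddle point is central.

Now the energies. The calculation finds a 31.5 kcal/mol barrier above the separate reactants. On that height, the blind forecast of 34.0 kcal/mol for the barrier was 2.5 kcal/mol too high. Comparing the two sides yields a reaction energy that comes to -28.2 kcal/mol. The way back has a reverse barrier above the product that comes to 59.7 kcal/mol.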